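Take the step as drawn, `CC[CH2:2][C@@H:9](C=O)[O:3][CH:5]=[O:8]>>CC/[CH:2]=[CH:9]/C=O.[O:3]=[CH:5][OH:8]`, and look first at what hangs on the reacting atoms. C9 carries an aldehyde group, one hydrogen and the ester oxygen O3. Its neighbour C2 carries an ethyl group and the hydrogen H2 that will move. O3 is joined to C5, and C5 holds the carbonyl oxygen O8.

Reading across the arrow, the H2-O8 bond forms, the H2-C2 bond breaks and the C9-O3 bond breaks. C2-C9 rises to a double bond, O3-C5 rises to a double bond and C5-O8 drops to a single bond. The left side is one molecule; the right side is two, an unsaturated aldehyde and formic acid. At the transition state the reacting atoms form a ring of six atoms, and the aldehyde carbonyl group is s-cis to the forming C2-C9 double bond.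

The step drawn here, read from left to right, is an ester pyrolysis (syn elimination of an acid from a carboxylic or carbonic ester).

The forecaster pictured one pericyclic motion with O8 reaching back for H2. It reasoned that the aldehyde group on C9 would discourage the positive charge building on the carbon losing the ester oxygen. The forecaster expected this to push the barrier up. It also expected the new double bond to feel conjugation with that aldehyde at the transition state, and this should pull the barrier back down. The forecaster thought the s-cis arrangement would add some cost. For the overall change, the forecaster judged that swapping a carbon-hydrogen and a carbon-oxygen single bond for a carbon-carbon pi bond and an oxygen-hydrogen bond should cost energy, and it expected conjugation in the trans product to pay back part of that.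

Now to the energies. The level is ωB97M-V/def2-TZVP//B3LYP-D3(BJ)/def2-SVP in the gas phase, the energies are given in electronic energy and a barrier is counted from the reactant at its lowest located minimum, unless something else is named. The step has to clear a barrier of 53.7 kcal/mol at ωB97M-V/def2-TZVP//B3LYP-D3(BJ)/def2-SVP in the gas phase, in electronic energy, above the reactant at its lowest located minimum. As to the height, the blind forecast of 44.0 kcal/mol for the barrier in electronic energy above the reactant at its lowest located minimum at ωB97M-V/def2-TZVP//B3LYP-D3(BJ)/def2-SVP in the gas phase turned out 9.7 kcal/mol too low.

Counting from where the path itself starts, the climb comes to a barrier of 53.1 kcal/mol at ωB97M-V/def2-TZVP//B3LYP-D3(BJ)/def2-SVP in the gas phase, in electronic energy, above the minimum at the reactant end of the path.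

Now change the method. Level after level on the same structures (the saddle point and the minima on both sides, from B3LYP-D3(BJ)/def2-SVP), the barrier in electronic energy above the reactant at its lowest located minimum in the gas phase reads 48.5 kcal/mol at B3LYP-D3(BJ)/def2-SVP, 50.2 kcal/mol at B3LYP/6-31G(d), 56.3 kcal/mol at M06-2X/def2-TZVP, 50.4 kcal/mol at PBE0-D3(BJ)/def2-TZVP and 53.7 kcal/mol at ωB97M-V/def2-TZVP. Each shift can be read against the level that supplied the geometries. Set against B3LYP-D3(BJ)/def2-SVP, B3LYP/6-31G(d)//B3LYP-D3(BJ)/def2-SVP raises the barrier, counted from the reactant at its lowest located minimum, by 1.7 kcal/mol; both barriers are in electronic energy in the gas phase. Next to it, set against B3LYP-D3(BJ)/def2-SVP, PBE0-D3(BJ)/def2-TZVP//B3LYP-D3(BJ)/def2-SVP raises the barrier, counted from the reactant at its lowest located minimum, by 1.9 kcal/mol; both barriers are in electronic energy in the gas phase. The third shift is this: set against B3LYP-D3(BJ)/def2-SVP, M06-2X/def2-TZVP//B3LYP-D3(BJ)/def2-SVP raises the barrier, counted from the reactant at its lowest located minimum, by 7.8 kcal/mol; both barriers are in electronic energy in the gas phase.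

Where does the step lead? The path closes on a reaction energy of 8.2 kcal/mol at ωB97M-V/def2-TZVP//B3LYP-D3(BJ)/def2-SVP in the gas phase, in electronic energy, between the minima at the two ends of the path. The same path shows a reaction energy of 7.4 kcal/mol at B3LYP-D3(BJ)/def2-SVP in the gas phase, in electronic energy, between the minima at the two ends of the path. The products stand at a reaction energy of 11.9 kcal/mol at ωB97M-V/def2-TZVP//B3LYP-D3(BJ)/def2-SVP in the gas phase, in electronic energy, between the separate, relaxed molecules of the two sides. The blind forecast of 10.0 kcal/mol for the reaction energy in electronic energy between the separate, relaxed molecules of the two sides at ωB97M-V/def2-TZVP//B3LYP-D3(BJ)/def2-SVP in the gas phase turned out 1.9 kcal/mol too low, which counts as a hit.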